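`O=c1o[cH:5][c:6](C(F)(F)F)[cH:3][cH:1]1.CS[C:7]#[C:2]C`

A trifluoromethyl group sits on C6 of the ring in `O=c1o[cH:5][c:6](C(F)(F)F)[cH:3][cH:1]1`, and C6 lies between C5 and C3. C5 bears one hydrogen and is bonded to the ring oxygen. C1 bears one hydrogen and is bonded to the ring carbonyl carbon, and C3 bears one hydrogen between C1 and C6. In `CS[C:7]#[C:2]C` the alkyne carbon C7 bears a methylthio group and the alkyne carbon C2 bears a methyl group. The whole step is drawn as `O=c1o[cH:5][c:6](C(F)(F)F)[cH:3][cH:1]1.CS[C:7]#[C:2]C>>CS[C:7]1=[C:2](C)[C@H:5]2OC(=O)[C@@H:1]1[CH:3]=[C:6]2C(F)(F)F`. As drawn, from left to right, this step is a Diels-Alder reaction of a 2-pyrone with an alkyne.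

Which atoms of the two molecules are joined? C1 of the ring is joined to C7, the carbon with the methylthio group, and C5 is joined to C2, the carbon with the methyl group. C1-C7 forms and C5-C2 forms, and these two new carbon-carbon single bonds link the molecules.

What becomes of the bonds already present? With the ring drawn in alternating bonds, C1-C3 and C6-C5 are double and C3-C6 is single. C1-C3 drops to a single bond, C6-C5 drops to a single bond, and C3-C6 rises to a double bond. C7-C2, a triple bond in the alkyne, drops to a double bond.

What is new in the product? A carbocycle runs through C1, C7, C2, C5, C6 and C3, and the ring oxygen and the carbonyl carbon now span C5 and C1 as a bridge. C1 and C5 are now stereocentres, each with its one hydrogen.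

Barriers from the separated molecules, in electronic energy, in the gas phase, on geometries optimised at B3LYP-D3(BJ)/def2-SVP. This step's barrier reads 12.5 kcal/mol at B3LYP-D3(BJ)/def2-SVP and 21.2 kcal/mol at ωB97M-V/def2-TZVP, a move by +8.7 kcal/mol. For that change the class's median is +4.7 kcal/mol over 163 steps computed alike; eight of ten lie between +4.0 kcal/mol and +7.1 kcal/mol; this step lies over the upper end of that span. Add the class's median to a barrier at B3LYP-D3(BJ)/def2-SVP: in eight of ten or more of these steps the sum lay within 2.4 kcal/mol of the barrier at ωB97M-V/def2-TZVP; on a next step of the class allow for as much. For this step the sum did not come within the allowance: 17.2 kcal/mol, 4.0 kcal/mol from its barrier at ωB97M-V/def2-TZVP; without the median added the miss is 8.7 kcal/mol; this step is itself among the 163 steps counted.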